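The question is how high the barrier of the step below lies and what its transition state looks like, judged first from the structures alone and then from the calculation.

The forecaster could see the structures, the bonds that change, the level and the medium; it could see no number of the calculation. The reaction as drawn is `CCC(=O)/[CH:2]=[CH:3]/[CH:5]=[CH:6]/COC[CH:9]=[CH2:4]>>CCC(=O)[C@@H:2]1[CH2:4][C@H:9]2COC[C@@H:6]2[CH:5]=[CH:3]1`. As drawn, from left to right, this step is an intramolecular Diels-Alder reaction.

The reactant holds two conjugated double bonds, one between C2 and C3 and one between C5 and C6, and a further double bond at the far end of the chain, between C9 and the terminal carbon C4. C2 bears a carbonyl group with an ethyl group on it. C6 is joined to C9 through a tether of three atoms: a methylene, the ether oxygen and a second methylene. Two bonds form, C6-C9 and C2-C4. C6-C5, C3-C2 and C9-C4 each drop to a single bond, and C5-C3 rises to a double bond. The product is a six-membered carbon ring fused to a five-membered ring that holds the oxygen.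

From these structures the forecaster reasoned that the diene would be electron-poor because of the carbonyl group on C2. It expected the alkene to be unactivated, so the electronic help should be limited. The forecaster thought that the tether would offset part of the cost of bringing the two ends together, and that forming the five-membered ring alongside the six-membered one would add a cost of its own. It judged that the carbonyl group should lower the barrier somewhat, and on that footing it guessed a single figure.

The forecaster reasoned that the short tether would hold C6-C9 close, since that bond would close the five-membered ring. It expected C2-C4 to be the longer of the two at the transition state, since that bond would have to join the two free ends of the chain. The forecaster guessed a length for each bond accordingly. The forecaster reasoned that both new bonds would stay short of their final lengths at the transition state, and that the pi system would be only partly rehybridized. It concluded that the transition state should lie centrally along the path.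

Now the calculation. The path runs in one stage, through a saddle point with a single imaginary frequency of 439i cm-1. At that saddle point the ring fusion is trans, and the carbonyl group on C2 is s-cis, with its oxygen on the same side of its bond to C2 as the double bond C3-C2.

The optimised structure has C6-C9 at 2.12 Å at the transition state, and the forecast of 2.15 Å for C6-C9 came out 0.03 Å too long, which counts as a hit. Next comes C2-C4 at 2.36 Å, and the forecast of 2.45 Å for C2-C4 came out 0.09 Å too long, which counts as a hit. The path ends with C6-C9 at 1.53 Å at the product end of the path and C2-C4 at 1.56 Å.

Energies need one convention: unless something else is named, an energy here is an electronic energy at M06-2X/def2-TZVP on geometries from B3LYP-D3(BJ)/def2-SVP in the gas phase, and a barrier is counted from the reactant at its lowest located minimum. The height of the step comes to a 27.1 kcal/mol barrier in electronic energy above the reactant at its lowest located minimum at M06-2X/def2-TZVP//B3LYP-D3(BJ)/def2-SVP in the gas phase. The blind forecast of 27.0 kcal/mol for the barrier in electronic energy above the reactant at its lowest located minimum at M06-2X/def2-TZVP//B3LYP-D3(BJ)/def2-SVP in the gas phase came out 0.1 kcal/mol too low, which counts as a hit. Over the whole step the calculation has a reaction energy of -29.8 kcal/mol in electronic energy between the separate, relaxed molecules of the two sides at M06-2X/def2-TZVP//B3LYP-D3(BJ)/def2-SVP in the gas phase.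

How far have the bonds come at the transition state? On that question, bond orders are Wiberg bond orders in the IAO basis and charges are IAO charges, at B3LYP-D3(BJ)/def2-SVP. The bond order of C2-C4 at the transition state, 0.32, is smaller than that of C6-C9, 0.39. Along the diene stand a bond order of 1.42 for C5-C3 at the transition state, a bond order of 1.42 for C6-C5 and a bond order of 1.44 for C3-C2. The alkene end has a bond order of 1.50 for C9-C4. C6-C9 stands at 40% of its change in bond order, and C2-C4 stands at 33% of its change in bond order. On average the two forming bonds stand at 37% of their change in bond order, and the step has a synchronicity of 0.91 at the transition state. In the motion across the saddle point, C6-C9 makes up 53% of the stretching of the two forming bonds in the imaginary mode, and C2-C4 makes up 47% of the stretching of the two forming bonds in the imaginary mode. The blind forecast that the transition state would be central does not hold: the transition state is early.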